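Take the reaction as drawn, `C/[N+:5]([CH2-:6])=[CH:9]\C#N.C[Se][CH:7]=[CH2:1]>>C[Se][C@@H:7]1[C@H:9](C#N)[N:5](C)[CH2:6][CH2:1]1`, and start with the bonds that have to be made and broken. Two bonds form: C9-C7 and C6-C1. Does any bond break outright? None does in this step. What you do see is C7-C1, the double bond of the alkene, which drops to a single bond, as does the double bond N5-C9.

As drawn, from left to right, this step is a 1,3-dipolar cycloaddition of an azomethine ylide to an alkene.

So who is who? The azomethine ylide is `C/[N+:5]([CH2-:6])=[CH:9]\C#N`, so read it atom by atom. N5 stands in the middle of a chain of three atoms, and it carries a methyl group and a formal positive charge. On one side it is doubly bonded to C9, a carbon with one hydrogen and a cyano group. On the other side it is singly bonded to C6, a methylene end with a formal negative charge. The two ends of that chain, C6 and C9, are the atoms that take up the new bonds.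

The alkene is `C[Se][CH:7]=[CH2:1]`. C7 is its inner carbon, with one hydrogen and a selenium atom attached, and that selenium carries a methyl group. C1 is the terminal carbon, with two hydrogens.

What stands at the reacting atoms, then? Line up the new bonds and you can read it off. C9-C7 joins the carbon with the cyano group to the carbon with the selenium. C6-C1 joins two carbons that bear hydrogens alone. The nitrogen with its methyl group stands next to C6 and C9, and the selenium with its methyl group stands on C7.

And what do you get? The product is the pyrrolidine `C[Se][C@@H:7]1[C@H:9](C#N)[N:5](C)[CH2:6][CH2:1]1`, a five-membered ring running N5, C6, C1, C7, C9. N5 is now a neutral ring nitrogen that still has its methyl group. C6 and C1 are neighbouring methylene groups of the ring. C9 holds the cyano group and C7 the methylselanyl group, on neighbouring ring carbons, and both of these carbons are drawn as stereocentres. The formal charges on N5 and C6 are gone. The transition state of this step has the endo shape.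

A bond's progress is the share made of its change in Wiberg bond order from end to end of the path; the energies, electronic, in the gas phase, at B3LYP-D3(BJ)/def2-SVP, count from the complex of the two partners. The barrier comes to 7.3 kcal/mol, the reaction energy to -43.4 kcal/mol. The saddle point in numbers: C9-C7 2.58 Å (bond order 0.23) and C6-C1 2.24 Å (bond order 0.35). 30%: so far, on the mean, the two forming bonds have come at the saddle point; over 258 steps of the class, computed alike, the median is 27%, and the middle eight tenths run from 20% to 30%: this step lies at the upper edge of that span, within a point of its end. Cut in two at their median reaction energy, -43.0 kcal/mol, these steps stand so: the more downhill half has its saddle points at a median of 26%, the other half at 27%: within a point of each other: in this class the two halves do not part; this step is of the more downhill half. Three classes computed alike, in the order of their median reaction energies, each with that median and with the median of how far the bonds have come at its saddle points: this step's class, 258 steps: -43.0 kcal/mol, 27%; a [2+2] cycloaddition of two ketenes to a 4-alkylidene beta-lactone (the diketene type), 251 steps: -30.8 kcal/mol, 33%; a Chugaev elimination, 42 steps: +2.6 kcal/mol, 45%. Within 7 points of the median of this step's class: there lie eight of ten or more of its steps, and so much a next step of the class has to allow for. For steps of this kind the more reliable ωB97M-V/def2-TZVP puts the reaction energy about 9 kcal/mol lower than B3LYP-D3(BJ)/def2-SVP does, which would make it about -52 kcal/mol for this step. At ωB97M-V/def2-TZVP the median reaction energy for this step's class would be about -52 kcal/mol in place of -43.0 kcal/mol.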